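How does this rearrangement actually run, `O=[C:8](O)[CH:9](O)[C:5]#[CH:6]>>O=[C:8](O)[CH:6]=[C:5]=[CH:9]O`?

Let's read the two sides as drawn. On the left, C9 carries a hydroxyl group and the carboxylic acid carbon C8, and it is also bonded to C5. C5 is joined to the terminal carbon C6 by a triple bond, and C6 carries one hydrogen. C8 has its carbonyl oxygen and its own hydroxyl group. On the right, the hydroxyl group is still on C9, but the acid group now sits on C6, and C5 stands in the middle of two double bonds, one to C9 and one to C6.

So the acid group has moved from one end of the three-carbon chain to the other. One bond forms and one breaks: the new bond C8-C6 forms, and C9-C8 breaks. C9-C5 rises to a double bond. C5-C6, a triple bond on the left, is a double bond on the right. No hydrogen moves. The reacting atoms are the four carbons C8, C9, C5 and C6, and in the transition state they form a ring of four atoms.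

That leaves three things open. Where on the path does the transition state lie? How high is it? And do the two bonds at C8 change together, or one after the other?

Two conventions before we walk the path. What follows is electronic energy at B3LYP-D3(BJ)/def2-SVP in the gas phase wherever nothing else is named, with each barrier counted from the minimum at the reactant end of the path. Also, bond orders are Wiberg bond orders in the IAO basis.

The place to look is C8 and its two partners, C9 and C6: at 4% of the stretch of the path in which the bonds change the electronic energy at B3LYP-D3(BJ)/def2-SVP in the gas phase is 25.9 kcal/mol above the minimum at the reactant end of the path, with C8-C6 at 2.62 Å (bond order 0.05), C9-C8 at 1.69 Å (0.80).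

Now go up to the top of the path. The transition state lies at 51% of the stretch of the path in which the bonds change, and judged by how far the bond changes have come, the transition state is central. The climb to that point comes out as a barrier in electronic energy above the minimum at the reactant end of the path at B3LYP-D3(BJ)/def2-SVP in the gas phase that comes to 72.6 kcal/mol. Beside it stands a barrier in electronic energy above the minimum at the reactant end of the path at ωB97M-V/def2-TZVP//B3LYP-D3(BJ)/def2-SVP in the gas phase that comes to 78.6 kcal/mol.

Now look at the two bonds at C8 at that saddle point. At the transition state, C8-C6 is less advanced than C9-C8. Over the whole stretch, along the path C9-C8 changes before C8-C6. C9-C8 is half changed at 38% of the stretch of the path in which the bonds change, and C8-C6 is half changed at 63% of that stretch. How many stages does the path have? The path has a single stage.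

Beyond the transition state, keep your eye on the same two bonds at C8: at 74% of the stretch of the path in which the bonds change the electronic energy at B3LYP-D3(BJ)/def2-SVP in the gas phase is 53.3 kcal/mol above the minimum at the reactant end of the path, with C8-C6 at 1.84 Å (bond order 0.68), C9-C8 at 2.41 Å (0.10). At 74% of that stretch the path is not yet at its end: the energy there lies 60.8 kcal/mol above the minimum at the product end of the path. Next comes a reaction energy of -7.5 kcal/mol in electronic energy between the minima at the two ends of the path at B3LYP-D3(BJ)/def2-SVP in the gas phase.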